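We start with the bonds to be made and broken in `C[C:9]#[N+:6][O-:2].FC(F)(F)[N:5]=[CH2:4]>>C[C:9]1=[N:6][O:2][CH2:4][N:5]1C(F)(F)F`. C9-N5 forms and O2-C4 forms, which closes a five-membered ring of C9, N6, O2, C4 and N5. N5-C4, drawn double in `C=NC(F)(F)F`, drops to a single bond. C9-N6 is drawn triple in `C[C:9]#[N+:6][O-:2]` and double in `C[C:9]1=[N:6][O:2][CH2:4][N:5]1C(F)(F)F`. Nothing leaves: every atom of both partners stays in the ring product, and the formal charges on N6 and O2 are gone from its drawing.

As drawn, from left to right, this step is a 1,3-dipolar cycloaddition of a nitrile oxide to an imine.

So we have three questions on the board. How high is the climb to the saddle point of this step? From which point do we count it? And how far does that number move when we change the level or put a solvent around the molecules?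

The level is ωB97M-V/def2-TZVP//B3LYP-D3(BJ)/def2-SVP in the gas phase and the energies are given in electronic energy, unless something else is named; a barrier is counted from the separated molecules. For our saddle point, the calculation gives a barrier of 7.8 kcal/mol in electronic energy above the separated molecules at ωB97M-V/def2-TZVP//B3LYP-D3(BJ)/def2-SVP in the gas phase. Now we move our zero, and the same saddle point carries a barrier of 14.5 kcal/mol in electronic energy above the complex of the two partners at ωB97M-V/def2-TZVP//B3LYP-D3(BJ)/def2-SVP in the gas phase.

How far apart do the two zeros lie at the level used for the geometries? Counted from the complex of the two partners the barrier in electronic energy at B3LYP-D3(BJ)/def2-SVP in the gas phase is 8.3 kcal/mol higher than counted from the separated molecules. The depth of the complex is no sharp number here: in a double-zeta basis close partners borrow each other's basis functions, and that lowers both the complex and the transition state by a few kcal/mol against the separated molecules.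

Next we leave every geometry where it is and change only the method and basis behind the energy. What does each combination give for the one saddle point? With the saddle point and the minima on both sides kept as optimised at B3LYP-D3(BJ)/def2-SVP, the barrier in electronic energy above the separated molecules in the gas phase comes to 5.0 kcal/mol at B3LYP-D3(BJ)/def2-SVP, 5.1 kcal/mol at PBE0-D3(BJ)/def2-SVP, 7.5 kcal/mol at PBE0-D3(BJ)/def2-TZVP, 8.1 kcal/mol at ωB97X-D/def2-SVP and 7.8 kcal/mol at ωB97M-V/def2-TZVP. Set against the level of the geometries, in electronic energy in the gas phase, the change from B3LYP-D3(BJ)/def2-SVP to PBE0-D3(BJ)/def2-SVP//B3LYP-D3(BJ)/def2-SVP moves the barrier, counted from the separated molecules, by 0.1 kcal/mol, which counts as about the same. Next along the board, in electronic energy in the gas phase, the change from B3LYP-D3(BJ)/def2-SVP to PBE0-D3(BJ)/def2-TZVP//B3LYP-D3(BJ)/def2-SVP raises the barrier, counted from the separated molecules, by 2.5 kcal/mol. The last comparison we write up is this one: in electronic energy in the gas phase, the change from B3LYP-D3(BJ)/def2-SVP to ωB97X-D/def2-SVP//B3LYP-D3(BJ)/def2-SVP raises the barrier, counted from the separated molecules, by 3.1 kcal/mol.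

We turn now to the last question on the board. First, going from the gas phase to a conductor-like polarizable continuum model of toluene at B3LYP-D3(BJ)/def2-SVP, in electronic energy, raises the barrier, counted from the separated molecules, by 1.7 kcal/mol, and going from the gas phase to the SMD (solvation model based on density) continuum model of toluene at B3LYP-D3(BJ)/def2-SVP, in electronic energy, raises the barrier, counted from the separated molecules, by 1.4 kcal/mol. Then, going from the gas phase to a conductor-like polarizable continuum model of acetonitrile at B3LYP-D3(BJ)/def2-SVP, in electronic energy, raises the barrier, counted from the separated molecules, by 3.4 kcal/mol, and going from the gas phase to the SMD (solvation model based on density) continuum model of acetonitrile at B3LYP-D3(BJ)/def2-SVP, in electronic energy, raises the barrier, counted from the separated molecules, by 2.4 kcal/mol.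

Where does the step lead once the ring is closed? The step shows a reaction energy in electronic energy between the minima at the two ends of the path at B3LYP-D3(BJ)/def2-SVP in the gas phase that comes to -32.6 kcal/mol. The path ends with a reaction energy in electronic energy between the minima at the two ends of the path at ωB97M-V/def2-TZVP//B3LYP-D3(BJ)/def2-SVP in the gas phase that comes to -38.7 kcal/mol.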